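`Oc1ccc([C@H:4]([CH2:7][CH:1]=[CH2:9])[CH:6]=[CH2:3])cc1`

Question: what does exchanging the 4-hydroxyphenyl group on C4 for a phenoxy group do to the barrier of this rearrangement?

Answer: the two reactants are `[CH2:9]=[CH:1][CH2:7][C@H:4]([CH:6]=[CH2:3])c1ccc(O)cc1` and `[CH2:9]=[CH:1][CH2:7][C@H:4]([CH:6]=[CH2:3])Oc1ccccc1`. Each carries a vinyl group on C4 through C6 and an allyl group on C4 through C7. The varied group sits on C4 itself, an atom that loses a bond in the step. In the 4-hydroxyphenyl member a ring carbon is bonded directly to C4, and in the phenoxy member an oxygen stands between C4 and the ring. C7-C4 breaks and C9-C3 forms. C1-C7 rises to a double bond, C4-C6 rises to a double bond, C9-C1 drops to a single bond and C6-C3 drops to a single bond.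

The forecaster reasoned that a group on C4 able to spread radical-like character would lower the barrier and would gain from conjugation with the forming double bond. It expected the ring bonded directly to C4 in the 4-hydroxyphenyl member to do both strongly. The forecaster thought that the oxygen lone pair of the phenoxy member would give weaker stabilisation than such a ring. The forecaster concluded that the 4-hydroxyphenyl member would have the lower barrier, and it guessed the size of the gap.

Barriers are counted from the reactant at its lowest located minimum; unless something else is named they are given in electronic energy, in the gas phase, at ωB97M-V/def2-TZVP//B3LYP-D3(BJ)/def2-SVP. On the order of the two members, the blind forecast that the 4-hydroxyphenyl member would have the lower barrier holds: the barrier in electronic energy above the reactant at its lowest located minimum at ωB97M-V/def2-TZVP//B3LYP-D3(BJ)/def2-SVP in the gas phase for the 4-hydroxyphenyl member, 35.4 kcal/mol, is lower than that for the phenoxy member, 39.0 kcal/mol. The blind forecast of 2.0 kcal/mol for the gap by which the 4-hydroxyphenyl member would lie below the other, both barriers taken in electronic energy above the reactant at its lowest located minimum at ωB97M-V/def2-TZVP//B3LYP-D3(BJ)/def2-SVP in the gas phase, came out 1.6 kcal/mol too small, which counts as a hit. The barrier in electronic energy above the reactant at its lowest located minimum at ωB97M-V/def2-TZVP//B3LYP-D3(BJ)/def2-SVP in the gas phase of the 4-hydroxyphenyl member lies 3.6 kcal/mol below that of the phenoxy member.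

Bond orders are Wiberg bond orders in the IAO basis and charges are IAO charges, at B3LYP-D3(BJ)/def2-SVP. The bond to ask about at the transition state is C7-C4, the one that C4 loses, and then C9-C3 at the other end of the chain. The two members are about the same in the share of its change in bond order that C9-C3 has made, the share of its change in bond order that C7-C4 has made, the charge on C9 and the charge on C3, all at the transition state. The atom to look at now is C4, where the group stands. The charge on C4 at the transition state of the phenoxy member, 0.08 e, is more positive than that at the transition state of the 4-hydroxyphenyl member, -0.11 e. At C7, the other end of the breaking bond, the phenoxy member shows C7 with a charge of -0.28 e at the transition state of the phenoxy member, and the 4-hydroxyphenyl member shows C7 with a charge of -0.26 e at the transition state of the 4-hydroxyphenyl member. As for the position on the path, the transition state is central in both members. At the end of the step, the reaction energy in electronic energy between the separate, relaxed molecules of the two sides at ωB97M-V/def2-TZVP//B3LYP-D3(BJ)/def2-SVP in the gas phase for the phenoxy member, -1.2 kcal/mol, is higher than that for the 4-hydroxyphenyl member, -3.7 kcal/mol.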